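`CC[N:3]=[N+:8]=[N-:9].N#CC[C:6]1=[CH:5]CCCC1`

We start at the board with a ring of five reacting atoms: N3, N8 and N9 from the azide, C5 and C6 from the alkene. Let us write out the whole reaction: `CC[N:3]=[N+:8]=[N-:9].N#CC[C:6]1=[CH:5]CCCC1>>CC[N:3]1[N:8]=[N:9][C@@H:5]2CCCC[C@:6]12CC#N`.

The step drawn here, read from left to right, is a 1,3-dipolar cycloaddition of an azide to an alkene.

Now we read the structures slowly. The azide is a chain of three nitrogens, with the ethyl group on N3. N8 stands in the middle with a formal positive charge, and N9 at the far end carries a formal negative charge. In the other partner, the double bond belongs to a six-membered carbon ring. C6 carries the cyanomethyl group, and its neighbour C5 carries a hydrogen.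

Drawing the product beside them, we see what must change. Two bonds form, N3-C6 and N9-C5. N3-N8 drops to a single bond, and C6-C5 drops to a single bond as well. The ethyl group stays on N3, and the cyanomethyl group stays on C6. The new five-membered ring shares an edge with the six-membered carbon ring, and C5 and C6 are drawn as stereocentres.

Let us agree on our terms. For this discussion, unless something else is named, an energy here is an electronic energy at B3LYP-D3(BJ)/def2-SVP in the gas phase and a barrier is counted from the complex of the two partners. We also note that bond orders are Wiberg bond orders in the IAO basis.

Now we walk along the path from the reactant end, with a finger on each pair of atoms that will be joined. How far apart do N3 and C6 stand at our opening point, and how far apart are N9 and C5? The point at 26% of the stretch of the path in which the bonds change has an electronic energy at B3LYP-D3(BJ)/def2-SVP in the gas phase of 19.0 kcal/mol above the complex of the two partners, with 2.31 Å for N3-C6 (bond order 0.15), 2.31 Å for N9-C5 (0.18).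

Where on the path does the transition state lie? 46% of the stretch of the path in which the bonds change lies before the transition state.

Is that transition state early or late? At the transition state the two forming bonds stand, on average, at 38% of their change in bond order; under 40% counts as early and over 60% as late, so it is early; the per cent of the stretch measures something else, the place on the way.

And how high is it? The calculation gives a barrier that comes to 22.3 kcal/mol above the complex of the two partners, in electronic energy at B3LYP-D3(BJ)/def2-SVP in the gas phase. Right beside it stands a barrier that comes to 27.1 kcal/mol above the complex of the two partners, in electronic energy at ωB97M-V/def2-TZVP//B3LYP-D3(BJ)/def2-SVP in the gas phase.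

The path has a single stage.

We go on along the path and return to the two pairs on the board, N3 with C6 and N9 with C5. What do their distances and bond orders come to at our closing point? The point at 97% of the stretch of the path in which the bonds change has an electronic energy at B3LYP-D3(BJ)/def2-SVP in the gas phase of 5.9 kcal/mol below the complex of the two partners, with 1.63 Å for N3-C6 (bond order 0.86), 1.56 Å for N9-C5 (0.94). The point at 97% of that stretch is not the path's end: its energy stands 12.8 kcal/mol above the minimum at the product end of the path. The step as a whole carries a reaction energy that comes to -18.7 kcal/mol between the minima at the two ends of the path, in electronic energy at B3LYP-D3(BJ)/def2-SVP in the gas phase.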